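`O[C@H:3]1[CH2:5][C@H:8]2N[C@@H:7]12`

Look at the four bonds C3-C5, C8-C7, C3-C7 and C5-C8: which of them have to break, and which have to become double bonds, in `O[C@H:3]1[CH2:5][C@H:8]2N[C@@H:7]12>>O[CH:3]=[CH:7]N[CH:8]=[CH2:5]`? Sorted by what happens to the bonds, this step stands with steps that start from one molecule, from two public data sets, recomputed alike, in which likewise two carbon-carbon bonds break and two carbon-carbon single bonds become double bonds. In the steps of one class the same bonds change and the same ones share an atom; the members have at most 10 non-hydrogen atoms.

What do you have at the start? The reactant is a molecule of two fused rings: a four-membered carbon ring of C3, C5, C8 and C7, and a three-membered ring of C8, C7 and the nitrogen, which carries one hydrogen. What sits on each reacting atom? C3 bears the hydroxyl group and one hydrogen. C5 is the ring's methylene, with two hydrogens. C8 and C7 each bear the ring nitrogen and one hydrogen. Now read the changes off the drawing. C3-C5 breaks, and C8-C7, the bond shared by the two rings, breaks in the same step. C3-C7 rises to a double bond, and C5-C8 rises to a double bond. What do you get? An open chain in which the nitrogen links two carbon-carbon double bonds: C3 carries the hydroxyl group on one of them, and C5 is now a terminal methylene on the other.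

Geometries from B3LYP-D3(BJ)/def2-SVP; on them electronic energies in the gas phase, barriers from the minimum at the reactant end of the path. The barrier of this step: 72.8 kcal/mol at B3LYP/def2-SVP; 72.1 kcal/mol at B3LYP-D3(BJ)/def2-SVP; the move, -0.7 kcal/mol. Among the 67 steps of its class computed alike the median move is -0.5 kcal/mol; between -1.0 kcal/mol and -0.1 kcal/mol lie eight of ten: this step lies inside that span. The class's median move is small, -0.5 kcal/mol, so it is the allowance that counts; for a next step of this class computed alike, add the class's median to its barrier at B3LYP/def2-SVP and allow 0.5 kcal/mol either way for the barrier at B3LYP-D3(BJ)/def2-SVP: of the steps counted, eight of ten or more bear that out. This step's own two misses: 0.7 kcal/mol with nothing added, 0.2 kcal/mol with the median added (72.3 kcal/mol against 72.1 kcal/mol); the second is within the allowance. This step is one of the 67 steps counted.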